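Let us write the step on the board and read it slowly: `CCOC(=O)[C:3]#[N+:7][S-:2].COC(=O)[C:9]#[N:1]>>CCOC(=O)[c:3]1[n:7][s:2][c:9](C(=O)OC)[n:1]1`. Two new bonds have to form, C3-N1 and S2-C9. No bond is drawn as breaking, yet C3-N7 and N1-C9 stand as triple bonds on the left and as ring bonds on the right. On the left, C3 carries the ethyl ester group, and nitrogen N7 joins it to sulfur S2. In the second reactant, C9 carries the methyl ester group and N1 is its cyano nitrogen. The product is drawn with a five-membered ring. The step drawn here, read from left to right, is a 1,3-dipolar cycloaddition of a nitrile sulfide to a cyano group.

Now the questions we want to put to it. How high is the barrier of this step? And when we say "the barrier", which number do we mean: which kind of energy, and counted from where? One saddle point stands behind all the answers we are about to write down.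

We need a convention to begin with: what follows is electronic energy at ωB97M-V/def2-TZVP on geometries from B3LYP-D3(BJ)/def2-SVP in the gas phase, with each barrier counted from the separated molecules, wherever nothing else is named. On that footing the step faces a barrier that comes to 5.6 kcal/mol in electronic energy above the separated molecules at ωB97M-V/def2-TZVP//B3LYP-D3(BJ)/def2-SVP in the gas phase.

Now we walk through the kinds of energy, one rung at a time. The zero-point term comes in next, and the step shows a barrier that comes to 6.2 kcal/mol in electronic energy with zero-point energy above the separated molecules at ωB97M-V/def2-TZVP//B3LYP-D3(BJ)/def2-SVP in the gas phase. Enthalpy is the next rung, with a barrier that comes to 5.9 kcal/mol in enthalpy above the separated molecules at ωB97M-V/def2-TZVP//B3LYP-D3(BJ)/def2-SVP in the gas phase. The free energy of activation is the Gibbs energy that separates the saddle point from the reactants in their standard state, the quantity that enters the rate expression of transition state theory. On this rung the step shows a barrier that comes to 18.4 kcal/mol in free energy (harmonic, 1 atm) above the separated molecules at ωB97M-V/def2-TZVP//B3LYP-D3(BJ)/def2-SVP in the gas phase. Low modes are the next item on our list, and treating them after Grimme gives a barrier that comes to 19.6 kcal/mol in free energy (low modes after Grimme, 1 atm) above the separated molecules at ωB97M-V/def2-TZVP//B3LYP-D3(BJ)/def2-SVP in the gas phase. The standard state comes last. The harmonic treatment then gives a barrier that comes to 16.5 kcal/mol in free energy (harmonic, 1 M) above the separated molecules at ωB97M-V/def2-TZVP//B3LYP-D3(BJ)/def2-SVP in the gas phase, and the treatment after Grimme gives a barrier that comes to 17.7 kcal/mol in free energy (low modes after Grimme, 1 M) above the separated molecules at ωB97M-V/def2-TZVP//B3LYP-D3(BJ)/def2-SVP in the gas phase.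

Every number so far starts from the separated molecules. From where else can we count? A second zero gives the step a barrier that comes to 11.8 kcal/mol in electronic energy above the complex of the two partners at ωB97M-V/def2-TZVP//B3LYP-D3(BJ)/def2-SVP in the gas phase. The same complex serves for the free energy, where the harmonic treatment gives a barrier that comes to 14.4 kcal/mol in free energy (harmonic, 1 atm) above the complex of the two partners at ωB97M-V/def2-TZVP//B3LYP-D3(BJ)/def2-SVP in the gas phase. The low modes after Grimme give a barrier that comes to 13.2 kcal/mol in free energy (low modes after Grimme, 1 atm) above the complex of the two partners at ωB97M-V/def2-TZVP//B3LYP-D3(BJ)/def2-SVP in the gas phase. How far apart do the two zeros lie? Counted from the complex of the two partners the barrier in electronic energy at B3LYP-D3(BJ)/def2-SVP in the gas phase is 7.9 kcal/mol higher than counted from the separated molecules. The depth of the complex is no sharp number here: in a double-zeta basis close partners borrow each other's basis functions, and that lowers both the complex and the transition state by a few kcal/mol against the separated molecules.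

Where does the step lead, once the ring has closed? The step has a -58.6 kcal/mol reaction energy in electronic energy between the minima at the two ends of the path at ωB97M-V/def2-TZVP//B3LYP-D3(BJ)/def2-SVP in the gas phase. The path shows a -49.3 kcal/mol reaction energy in electronic energy between the minima at the two ends of the path at B3LYP-D3(BJ)/def2-SVP in the gas phase.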